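In `C[C:5]#[N+:9][N-:2]c1ccccc1.CO[CH:7]=[CH2:6]>>CO[C@@H:7]1[N:2](c2ccccc2)[N:9]=[C:5](C)[CH2:6]1`, two bonds have to be made, C5-C6 and N2-C7. No bond breaks outright, yet the triple bond C5-N9 becomes a double bond and C6-C7 drops to a single bond. C5 carries the methyl group, N2 the phenyl ring and C7 the methoxy group, while C6 is the methylene end of the alkene. The product therefore holds a five-membered ring of C5, C6, C7, N2 and N9. The step drawn here, read from left to right, is a 1,3-dipolar cycloaddition of a nitrile imine to an alkene.

What has to be known about this step? How high does the saddle point stand above the separated molecules? And how much does that height depend on the level used? The saddle point and the minima on both sides were optimised at B3LYP-D3(BJ)/def2-SVP. The levels M06-2X/def2-TZVP and PBE0-D3(BJ)/def2-TZVP are single points on those geometries.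

Each figure needs a stated basis: unless something else is named, an energy here is an electronic energy at B3LYP-D3(BJ)/def2-SVP in the gas phase and a barrier is counted from the separated molecules. A sceptic asks for the differences ahead of the barriers, so take the two single points in turn. In electronic energy in the gas phase, the change from B3LYP-D3(BJ)/def2-SVP to M06-2X/def2-TZVP//B3LYP-D3(BJ)/def2-SVP raises the barrier, counted from the separated molecules, by 6.0 kcal/mol. And the other single point? In electronic energy in the gas phase, the change from B3LYP-D3(BJ)/def2-SVP to PBE0-D3(BJ)/def2-TZVP//B3LYP-D3(BJ)/def2-SVP raises the barrier, counted from the separated molecules, by 2.1 kcal/mol.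

Now the barriers themselves, starting from the geometry's own level. This saddle point carries a barrier that comes to 2.7 kcal/mol in electronic energy above the separated molecules at B3LYP-D3(BJ)/def2-SVP in the gas phase. The first single point assigns it a barrier that comes to 8.7 kcal/mol in electronic energy above the separated molecules at M06-2X/def2-TZVP//B3LYP-D3(BJ)/def2-SVP in the gas phase. The second assigns it a barrier that comes to 4.8 kcal/mol in electronic energy above the separated molecules at PBE0-D3(BJ)/def2-TZVP//B3LYP-D3(BJ)/def2-SVP in the gas phase.

One question remains: what separates the two ends of the step? For the passage from the reactants to `CO[C@H]1CC(C)=NN1c1ccccc1`, the calculation yields a -65.1 kcal/mol reaction energy in electronic energy between the separate, relaxed molecules of the two sides at B3LYP-D3(BJ)/def2-SVP in the gas phase. The first single point brings a -65.6 kcal/mol reaction energy in electronic energy between the separate, relaxed molecules of the two sides at M06-2X/def2-TZVP//B3LYP-D3(BJ)/def2-SVP in the gas phase. The second brings a -68.3 kcal/mol reaction energy in electronic energy between the separate, relaxed molecules of the two sides at PBE0-D3(BJ)/def2-TZVP//B3LYP-D3(BJ)/def2-SVP in the gas phase.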